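Question: how high is the barrier, and what does the transition state look like, when `N[O:8][C:3](O)(O)[NH:9][CH3:5]` falls apart into `O[C:3](O)=[NH:9]` and `N[O:8][CH3:5]`?

The forecaster could see the drawn structures, the list of bonds that change, and the level and medium of the calculation. It could see no energy, no length, no bond order and no charge.

The structures say this much. In the reactant, C3 carries two hydroxyl groups, the oxygen O8 of an aminooxy group and the nitrogen N9, which in turn carries the methyl carbon C5. In the products the methyl carbon sits on O8. The bond C5-O8 forms. The bond C5-N9 breaks. The bond C3-O8 breaks. The bond C3-N9 rises to a double bond. The four atoms C3, O8, C5 and N9 form a ring of four atoms at the transition state.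

From this the forecaster reasoned toward a barrier. It reasoned that a methyl group handed over inside so small a ring could not reach the oxygen from the side opposite the departing nitrogen. The forecaster concluded that the bonding at C5 would be poor throughout and that the ring angles would be pinched. It thought that the two hydroxyl groups and the growing double bond to nitrogen would give some push. The forecaster argued that C3 should pass readily from tetrahedral to trigonal as the oxygen leaves. Its barrier was therefore expected to lie above that of ordinary polar steps.

Then the geometry. The forecaster pictured the methyl group roughly midway between N9 and O8. It expected the partial bond to nitrogen to be stretched because that bond is the breaking one. The forecaster thought that nitrogen would be the poorer holder of the leaving methyl. The bond from C3 to O8 should be clearly stretched as well, in the forecaster's view, yet it expected that bond to stay tighter than the two partial bonds to the methyl carbon. The forecaster assumed that this cleavage would trail the methyl migration somewhat. The transition state as a whole was expected to sit near the middle of the path.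

Now the calculation, beginning with the geometry. The methyl-nitrogen bond starts with C5-N9 at 1.46 Å at the reactant end of the path, and the saddle point has C5-N9 at 2.26 Å at the transition state. The forecast of 2.05 Å for C5-N9 came out 0.21 Å too short. The new bond of the methyl carbon stands with C5-O8 at 1.94 Å, on its way to C5-O8 at 1.42 Å at the product end of the path. For the bond between the central carbon and the oxygen, the optimised structures have C3-O8 at 1.40 Å at the reactant end of the path and C3-O8 at 1.55 Å at the transition state. On this length, the forecast of 1.95 Å for C3-O8 came out 0.40 Å too long.

How far have the bonds come? A word on terms: by bond order is meant the Wiberg bond order in the IAO basis, by charge the IAO charge, at B3LYP-D3(BJ)/def2-SVP. In the computed bond orders, C5-N9 has made 57% of its change in bond order at the transition state, and C5-O8 has made 43% of its change in bond order. For the third bond, C3-O8 has made 30% of its change in bond order. The saddle point also shows a bond order of 1.26 for C3-N9. As a summary figure, on average the three forming and breaking bonds stand at 43% of their change in bond order. As to where the saddle point lies on the path, the blind forecast that the transition state would be central holds: this is a central transition state.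

The energies remain. Throughout, the level is ωB97M-V/def2-TZVP//B3LYP-D3(BJ)/def2-SVP in the gas phase and the energies are given in electronic energy, unless something else is named; a barrier is counted from the minimum at the reactant end of the path. The two ends of the path are separated by a reaction energy of 2.6 kcal/mol in electronic energy between the minima at the two ends of the path at ωB97M-V/def2-TZVP//B3LYP-D3(BJ)/def2-SVP in the gas phase. The climb to the four-membered ring is a barrier in electronic energy above the minimum at the reactant end of the path at ωB97M-V/def2-TZVP//B3LYP-D3(BJ)/def2-SVP in the gas phase that comes to 87.2 kcal/mol. The blind forecast of 52.0 kcal/mol for the barrier in electronic energy above the minimum at the reactant end of the path at ωB97M-V/def2-TZVP//B3LYP-D3(BJ)/def2-SVP in the gas phase came out 35.2 kcal/mol too low.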